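Read from `c1ccc(O[C@@H]2C[C@H:1]3[CH:6]=[N:5][C@@H:4]2[N:7]=[N:8]3)cc1>>c1ccc(O[C@@H]2C[CH:1]=[CH:6][N:5]=[CH:4]2)cc1.[N:8]#[N:7]`, the bonds to be broken are C1-N8 and N7-C4; every further change is a change of order between atoms already joined. The step drawn here, read from left to right, is a retro-Diels-Alder loss of dinitrogen from the bridged adduct of an azine and an alkene or allene. The reactant is a bicyclic molecule with two bridgehead carbons, C1 and C4, each bearing one hydrogen. Three bridges of two atoms each join them. One bridge consists of C6 and N5, joined by a double bond, with C6 attached to C1 and N5 attached to C4. Another consists of N7 and N8, also joined by a double bond, with N7 attached to C4 and N8 attached to C1. The remaining bridge holds two saturated carbons: a methylene group on C1 and, on C4, a carbon bearing one hydrogen and a phenoxy group. That carbon is a stereocentre, as are C1 and C4 in the drawing, and it stands directly beside the reacting atom C4. N7 and N8 leave as dinitrogen, in which N8-N7 is a triple bond. In the ring that remains, C1-C6 rises to a double bond, N5-C6 drops to a single bond and C4-N5 rises to a double bond. The organic product is a six-membered ring with N5 as its one nitrogen, in which C1 now bears one hydrogen, C6 and the methylene carbon, and C4 bears one hydrogen, N5 and the carbon with the phenoxy group. In this class one molecule passes through the saddle point; level, geometries and harmonic frequencies: B3LYP-D3(BJ)/def2-SVP, gas phase; both barriers count from the reactant at its lowest located minimum. A barrier with zero-point energy is the electronic barrier plus the change in the energy that vibrations retain at absolute zero. A correction of -2.0 kcal/mol leads from this step's barrier of 7.2 kcal/mol in electronic energy to 5.2 kcal/mol with zero-point energy. Four in five of 562 counted steps of the class show a correction from -2.0 kcal/mol to -1.7 kcal/mol, median -1.9 kcal/mol; this step's correction lies at the lower end of that range. For a further step of the class: its electronic barrier less 1.9 kcal/mol, margin 0.2 kcal/mol: enough in at least four of five counted steps. Here: 7.2 kcal/mol less 1.9 kcal/mol leaves 5.3 kcal/mol, against 5.2 kcal/mol computed: 0.1 kcal/mol apart, inside the margin.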